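`COc1c[c:6]([N:1]=[N+:9]=[N-:8])[n:4]cn1>>COc1c[c:6]2[n:1][n:9][n:8][n:4]2cn1`

`c1c[c:6]([N:1]=[N+:9]=[N-:8])[n:4]cn1>>c1c[c:6]2[n:1][n:9][n:8][n:4]2cn1`

The pair shown is made of two reactions of a single class: each time, from left to right as drawn, an azide-tetrazole ring closure.

Both reactions share the same working parts: a six-membered ring with two ring nitrogens, an azide chain N1, N9, N8 hanging from ring carbon C6, and ring nitrogen N4 right beside C6. On the left-hand side of the methoxy member and of the hydrogen member stands that open azide, with a formal positive charge on N9 and a formal negative charge on N8. On the right-hand side stands a single molecule with two fused rings. N4-N8 is the new bond, the one bond that forms in each reaction, and it closes a five-membered ring of C6, N1, N9, N8 and N4, fused to the six-membered ring at C6 and N4. No bond is drawn as breaking. Gone on the right-hand side are the free chain end at N8 and both formal charges. The one group that is changed sits on a ring carbon two ring bonds from C6 and three from N4: a methoxy group in the methoxy member, a hydrogen atom in the hydrogen member. It holds that place on both sides of each reaction, apart from the atoms whose bonds change.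

One definition serves both members: right-hand side less left-hand side, taken between the reactant and the product, each at its lowest located minimum; lower means further towards the negative; at 1.0 kcal/mol or less apart, two reaction energies are too close to call; the same structures, those optimised at B3LYP-D3(BJ)/def2-SVP, are used at both levels; what is compared throughout is the electronic reaction energy in the gas phase.

The methoxy member has a reaction energy of 8.3 kcal/mol at B3LYP/def2-SVP, the hydrogen member one of 4.7 kcal/mol: a difference of 3.6 kcal/mol, and the hydrogen member lies lower.

At B3LYP-D3(BJ)/def2-SVP, 7.6 kcal/mol is computed as the reaction energy of the methoxy member, 4.0 kcal/mol as that of the hydrogen member; the two differ by 3.6 kcal/mol, with the hydrogen member the lower.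

Run the hydrogen member's reaction forwards and the methoxy member's backwards, on paper: the energy of that exchange is the hydrogen member's reaction energy less the methoxy member's.

From B3LYP/def2-SVP to B3LYP-D3(BJ)/def2-SVP, -0.7 kcal/mol is the shift of the methoxy member's reaction energy and -0.7 kcal/mol that of the hydrogen member's: the difference stays at -3.6 kcal/mol, the same to the tenth.

From 391 reactions of this class 447 pairs were formed and counted: by size, reaction energies shift by 0.7 kcal/mol in the median and differences change by 0.1 kcal/mol; eight in ten differences change by no more than 0.1 kcal/mol; 166 pairs can be ranked at B3LYP/def2-SVP, and at B3LYP-D3(BJ)/def2-SVP the ranking is unchanged in 159, reversed in none and lost, as too close, in 7; the pairs counted for the class include this pair.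

For one more pair from the class, estimate the difference at B3LYP-D3(BJ)/def2-SVP by the one at B3LYP/def2-SVP; eight times out of ten the two lie within 0.1 kcal/mol; of the 166 ranked pairs the ranking survives in 159; for a single reaction energy the median shift is 0.7 kcal/mol: at least twice a difference's 0.1 kcal/mol; whether either level is right in itself, these counts do not say.

The rule holds exactly here: the difference is the same to the tenth at both settings; the hydrogen member stays the lower member, at B3LYP/def2-SVP and at B3LYP-D3(BJ)/def2-SVP.

How often such an estimate holds was counted on some computed cases of the class; for further cases it may hold less often.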